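The first thought on seeing the two structures was of which ends of the molecules should meet. The reaction as drawn is `C1COC(/[CH:9]=[S+:8]/[O-:6])O1.CC(=O)[C:1]#[CH:2]>>CC(=O)[C:1]1=[CH:2][O:6][S:8][C@H:9]1C1OCCO1`. As drawn, from left to right, this step is a 1,3-dipolar cycloaddition of a sulfine (a thiocarbonyl oxide) to an alkyne. Partner A is `[O-:6]/[S+:8]=[CH:9]/C1OCCO1`, which bears O6, S8 and C9, and partner B is `[CH:2]#[C:1]C(C)=O`, which bears C1 and C2. In partner A, S8 stands between O6 and C9, with the positive formal charge on S8 and the negative one on O6, and C9 carries the dioxolane ring. In partner B, C1 carries the ketone, and C2 is the terminal alkyne carbon, bonded to hydrogen. The three-atom unit O6, S8, C9 and the two alkyne carbons can meet end to end. Two bonds form, C9-C1 and O6-C2, and the product holds a five-membered ring of O6, S8, C9, C1 and C2, with the dioxolane ring still on C9 and the ketone still on C1.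

The forecaster reasoned that the ketone next to C1 would make C2 the electrophilic end of the alkyne. It reasoned that O6 would then reach for C2, while C9 would close onto C1. The forecaster expected the contact of oxygen with carbon to be the natural one, and it expected that bond to be the shorter of the two at the transition state, with the carbon-carbon bond the longer. The forecaster inferred one distance for each bond from that picture.

The height of the barrier called for a balance. The forecaster judged sulfines to be reasonably reactive. It thought an alkyne would be somewhat less willing than an alkene, because its pi system would be tighter. It assumed that the ketone would help and that the dioxolane ring would change little. The forecaster concluded with one figure for the barrier from that balance. The forecaster expected a clearly exothermic step, with two new single bonds gained for one alkyne pi bond and the weak double-bond character between sulfur and oxygen, but it mistakenly left out the carbon-sulfur pi bond: as drawn, C9-S8 drops from double to single, while O6-S8 stays single. It concluded that the transition state should be early, with both forming bonds still long.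

The calculation takes up the two forming bonds at the saddle point. The optimised structure has O6-C2 measuring 1.97 Å at the transition state. The forecast of 2.02 Å for O6-C2 came out 0.05 Å too long, which counts as a hit. The other new bond appears with C9-C1 measuring 2.34 Å. The forecast of 2.50 Å for C9-C1 came out 0.16 Å too long. The ring of the product carries O6-C2 measuring 1.33 Å at the product end of the path and C9-C1 measuring 1.51 Å.

How far have the bonds come at the saddle point? The charges are IAO charges and the bond orders are of Wiberg's kind, in the IAO basis, at B3LYP-D3(BJ)/def2-SVP. The new bonds show a bond order of 0.39 for O6-C2 at the transition state and a bond order of 0.27 for C9-C1. The bonds within each molecule carry a bond order of 1.40 for C9-S8, a bond order of 2.41 for C1-C2 and a bond order of 1.12 for O6-S8. O6-C2 stands at 33% of its change in bond order, and C9-C1 stands at 27% of its change in bond order. The two forming bonds have made 30% of their change in bond order on average, with a synchronicity of 0.89 at the transition state. The blind forecast that the transition state would be early holds: this is an early transition state.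

Charge is the next question: how much has passed between the two molecules at this point? Partner A has given up 0.06 e of charge at the transition state, and partner B has taken up 0.06 e of charge at the transition state.

For the energies, the level is M06-2X/def2-TZVP//B3LYP-D3(BJ)/def2-SVP in the gas phase and the energies are given in electronic energy, unless something else is named; a barrier is counted from the separated molecules. The separated molecules offer their frontier orbitals. Partner A has the HOMO of partner A at -7.0 eV at B3LYP-D3(BJ)/def2-SVP and the LUMO of partner A at -2.3 eV at B3LYP-D3(BJ)/def2-SVP. Partner B has the HOMO of partner B at -7.4 eV at B3LYP-D3(BJ)/def2-SVP and the LUMO of partner B at -1.8 eV at B3LYP-D3(BJ)/def2-SVP. The gap from the HOMO of partner A to the LUMO of partner B at B3LYP-D3(BJ)/def2-SVP, 5.2 eV, and the gap from the HOMO of partner B to the LUMO of partner A at B3LYP-D3(BJ)/def2-SVP, 5.2 eV, are about the same.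

Then comes the price of reaching the saddle point. The electronic distortion energy of partner B at B3LYP-D3(BJ)/def2-SVP in the gas phase, 8.1 kcal/mol, is smaller than that of partner A, 10.9 kcal/mol. The 10.9 kcal/mol of electronic energy to distort partner A, the 8.1 kcal/mol of electronic energy to distort partner B and the electronic interaction energy of -14.5 kcal/mol between them add up to the barrier of 4.5 kcal/mol in electronic energy above the separated molecules at B3LYP-D3(BJ)/def2-SVP in the gas phase. The step as a whole comes to a reaction energy of -64.7 kcal/mol in electronic energy between the separate, relaxed molecules of the two sides at M06-2X/def2-TZVP//B3LYP-D3(BJ)/def2-SVP in the gas phase. In the calculation, the climb to the saddle point comes out as a barrier of 16.2 kcal/mol in electronic energy above the separated molecules at M06-2X/def2-TZVP//B3LYP-D3(BJ)/def2-SVP in the gas phase. The blind forecast of 20.0 kcal/mol for the barrier in electronic energy above the separated molecules at M06-2X/def2-TZVP//B3LYP-D3(BJ)/def2-SVP in the gas phase came out 3.8 kcal/mol too high.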